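How high is the barrier for the addition of `[H][H]` to `[H]/[N:8]=[C:7](O)/[C:3](O)=[CH:1]/O` to give `N/C(O)=C(/O)CO`, and how far does that number differ from level to level?

Two new bonds have to be made, C1-Ha and N8-Hb, and one has to be broken, Hb-Ha. In the same step C7-N8 drops to a single bond, C7-C3 rises to a double bond and C1-C3 drops to a single bond. Hb goes to N8 and Ha goes to C1, the two ends of the chain of atoms N8, C7, C3 and C1. At the saddle point the reacting atoms form a ring of six atoms.

The saddle point and the minima on both sides were optimised at B3LYP-D3(BJ)/def2-SVP. The levels M06-2X/def2-TZVP and ωB97M-V/def2-TZVP enter as single points on those geometries. What barrier does the geometry's own level give? What does each single-point level give on the same structures, and by how much does each one differ from the geometry's own level?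

Energies are given in electronic energy at B3LYP-D3(BJ)/def2-SVP in the gas phase, unless something else is named, and a barrier is counted from the separated molecules. For the step as optimised, the calculation arrives at a 35.1 kcal/mol barrier in electronic energy above the separated molecules at B3LYP-D3(BJ)/def2-SVP in the gas phase. The first single point on these structures yields a 41.4 kcal/mol barrier in electronic energy above the separated molecules at M06-2X/def2-TZVP//B3LYP-D3(BJ)/def2-SVP in the gas phase. The second single point returns a 40.5 kcal/mol barrier in electronic energy above the separated molecules at ωB97M-V/def2-TZVP//B3LYP-D3(BJ)/def2-SVP in the gas phase.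

Now the shifts against the geometry's own level, in the same order. Set against B3LYP-D3(BJ)/def2-SVP, M06-2X/def2-TZVP//B3LYP-D3(BJ)/def2-SVP raises the barrier, counted from the separated molecules, by 6.4 kcal/mol, both in electronic energy in the gas phase. For the second single-point level, set against B3LYP-D3(BJ)/def2-SVP, ωB97M-V/def2-TZVP//B3LYP-D3(BJ)/def2-SVP raises the barrier, counted from the separated molecules, by 5.4 kcal/mol, both in electronic energy in the gas phase.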